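`[F:5][C:8][F:7].CC(C)(c1cccc(F)c1)[C:3]#[CH:4]`

Two fluorines, F5 and F7, sit on C8, the lone carbon of the carbene `[F:5][C:8][F:7]`, and that carbon carries nothing else. The second molecule is the alkyne `CC(C)(c1cccc(F)c1)[C:3]#[CH:4]`. Its end carbon C4 bears one hydrogen. Its inner carbon C3 is joined to a carbon that bears two methyl groups and a benzene ring, and that ring has a fluorine meta to the point of attachment. The product side holds a single molecule, `CC(C)(c1cccc(F)c1)[C:3]1=[CH:4][C@@:8]1([F:5])[F:7]`.

The step drawn here, read from left to right, is an addition of a singlet carbene to an alkyne (a cyclopropene forms).

Two bonds are new on the product side, and both run from the carbene carbon into the alkyne: C8-C4 forms and C8-C3 forms. No drawn connection between two atoms is gone from either reactant, and every atom of the two reactants stands in the one product. C4-C3, a triple bond in the alkyne, is drawn as a double bond in the product. In the alkyne, C4 has two neighbours, C3 and its hydrogen; in the product it has three, with C8 as the new one. C3 has C4 and the carbon with the methyl groups as neighbours in the alkyne, and C8 joins them in the product. The carbene carbon has two neighbours on the left of the arrow and four on the right. The product holds a three-membered ring beside its benzene ring.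

The comparison is of electronic energies in the gas phase; only the level of the energy changes: the geometries are those of B3LYP-D3(BJ)/def2-SVP; a reaction energy is the difference between the separate, relaxed molecules of the two sides. This step's reaction energy is -57.8 kcal/mol at B3LYP-D3(BJ)/def2-SVP and -51.0 kcal/mol at ωB97M-V/def2-TZVP: a shift of +6.8 kcal/mol. Within the class, over 239 counted steps, the shift has a median of +6.1 kcal/mol, eight of ten from +5.0 kcal/mol to +7.3 kcal/mol; among those counted, this step lies inside that span. With a further step of this class in hand, add 6.1 kcal/mol to its reaction energy at B3LYP-D3(BJ)/def2-SVP to estimate the one at ωB97M-V/def2-TZVP, with a margin of 1.2 kcal/mol, as far as that span reaches from the median; what the margin covers is the shift's spread among the counted steps, not the error of either level. Worked on this step, -57.8 kcal/mol plus 6.1 kcal/mol makes -51.7 kcal/mol; at ωB97M-V/def2-TZVP the calculation gives -51.0 kcal/mol, 0.7 kcal/mol away, inside the margin.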